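`c1ccc([C:3]#[N+:4][CH2-:7])cc1.c1coc([C:9]#[CH:8])c1>>c1ccc([C:3]2=[N:4][CH2:7][CH:8]=[C:9]2c2ccco2)cc1`

`[CH:3]#[N+:4][CH2-:7].c1coc([C:9]#[CH:8])c1>>c1coc([C:9]2=[CH:8][CH2:7][N:4]=[CH:3]2)c1`

Each of the two reactions drawn here, read from left to right, is a 1,3-dipolar cycloaddition of a nitrile ylide to an alkyne.

Same in both reactions: the alkyne partner and the way the ring gets built. The alkyne is a furan ring carrying an ethynyl group on the ring carbon next to oxygen. C9 is the alkyne carbon attached to the furan, and C8 is the terminal alkyne carbon with its hydrogen. The other partner is a nitrile ylide with the chain C3, N4, C7: C3 is triple-bonded to a positively charged N4, and N4 is singly bonded to C7, a methylene end with a formal negative charge.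

In both the phenyl member and the hydrogen member, two bonds form: C3-C9 and C7-C8. No bond breaks as drawn. C9-C8 is a triple bond on the left and a double bond on the right, and the carbon-nitrogen triple bond of the ylide is drawn as a double bond in the product.

The one group changed is the group on C3: a phenyl ring in the phenyl member, a hydrogen atom in the hydrogen member. It sits directly on a reacting atom, at one end of the new C3-C9 bond.

Each product is a neutral five-membered ring of four carbons and one nitrogen, with a carbon-nitrogen double bond, a carbon-carbon double bond and one methylene group. Going around the ring: C3, N4, C7, C8, C9. The furan ring stays on C9.

No lower barrier is named where the two lie within 1.0 kcal/mol; the geometries come from B3LYP-D3(BJ)/def2-SVP for both kinds of energy, the harmonic frequencies from the same level; a barrier means, for both members, the height above the separated molecules; all barriers here come from one level, B3LYP-D3(BJ)/def2-SVP, in the gas phase; a free energy here means 298.15 K and an ideal gas at 1 atm for every molecule; from two separated molecules a barrier in free energy also counts the free motion that is lost when the two move as one at the saddle point, which the electronic energy leaves out.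

In electronic energy the barrier is 2.8 kcal/mol for the phenyl member and 5.0 kcal/mol for the hydrogen member: the phenyl member has the lower barrier, by 2.2 kcal/mol.

In free energy one finds a barrier of 15.9 kcal/mol for the phenyl member and of 16.9 kcal/mol for the hydrogen member: the two lie 1.0 kcal/mol apart, too close to call.

The change from electronic energy to free energy moves the phenyl member's barrier by +13.1 kcal/mol and the hydrogen member's by +11.9 kcal/mol; the hydrogen member's barrier less the phenyl member's makes a gap of +2.2 kcal/mol before the change and of +1.0 kcal/mol after, a move of 1.2 kcal/mol.

Taking the counted pairs of the class together, 242 pairs of 245 reactions, the median size of a barrier's move is 12.3 kcal/mol, that of a gap's move 0.5 kcal/mol; 1.0 kcal/mol or less is the move of eight gaps in ten; taken over the 167 pairs whose gap is called in electronic energy: the same order in free energy in 147, the other order in 1, too close to call in 19; this pair is one of those counted.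

Where a further pair of the class comes in, take the gap in electronic energy as the estimate of the gap in free energy, usually to within 1.0 kcal/mol; against a gap's 0.5 kcal/mol, a barrier's own median move is 12.3 kcal/mol: twice as much or more; these numbers leave aside how near the harmonic treatment comes to the truth.

This pair's gap moves by 1.2 kcal/mol, beyond the allowance of 1.0 kcal/mol; the order of the two is called in electronic energy and too close to call in free energy.

How often such an estimate holds was counted on some computed cases of the class; for further cases it may hold less often.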